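Here are the bonds to make and break in the ethyl member, `CC[C:5](CC)=[C:4]=O.CO[C:1]#[CH:7]>>CC[C:5]1(CC)[C:4](=O)[C:1](OC)=[CH:7]1`: C5-C7 forms, C4-C1 forms, and nothing breaks outright. C5-C4 drops to a single bond. C1-C7 is drawn triple in the partner `[CH:7]#[C:1]OC` and double in the product `CC[C:5]1(CC)[CH:7]=[C:1](OC)[C:4]1=O`. As drawn, that product carries a four-membered ring with a ketone in it. The partner has two different ends: C1 bears the methoxy group and C7 bears a lone hydrogen. The drawing pairs C1 with C4 and C7 with C5, and the methoxy group stays on C1 in the ring. In the product C5 has four single bonds: two to its own groups, one to C4 and one to C7.

All four members use those same atom numbers, so C5-C7 and C4-C1 mean the same bonds throughout, and the alkyne partner is the same each time. What changes is the pair of groups on C5. The ethyl member has two ethyl groups on `CC[C:5](=[C:4]=O)CC`. The other three starting molecules are `O=[C:4]=[C:5](c1ncco1)c1ncco1` with two oxazol-2-yl rings, `N#CC[C:5](=[C:4]=O)CC#N` with two cyanomethyl groups and `O=[C:4]=[C:5](F)F` with two fluorines. The two groups on C5 are alike in every member, so C5 is no stereocentre in any of the products.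

Sorting by the atom that touches C5 gives three kinds. The ethyl and cyanomethyl members both reach C5 through a methylene carbon, and the cyano group of the cyanomethyl member stands one carbon out from that methylene. The oxazol-2-yl member reaches C5 through a ring carbon that sits between the ring oxygen and the ring nitrogen. The fluoro member has the halogen itself on C5. In all four, the change sits directly on one of the carbons that has to take a new bond, while C4 carries its oxygen in every drawing.

That leaves three open questions for anyone planning this ring closure. How high is the climb for each pair of groups? Does the energy of the whole reaction move along with it? And what do the two new bonds look like at the transition state?

Here the level is ωB97M-V/def2-TZVP//B3LYP-D3(BJ)/def2-SVP in the gas phase, energies are told in electronic energy and a barrier is measured from the separated molecules, save where something else is named. For these four pairs of groups, in rising order of the barrier in electronic energy above the separated molecules at ωB97M-V/def2-TZVP//B3LYP-D3(BJ)/def2-SVP in the gas phase: the fluoro member, 6.8 kcal/mol; the oxazol-2-yl member, 21.8 kcal/mol, and the cyanomethyl member, 22.1 kcal/mol, about the same; the ethyl member, 26.3 kcal/mol. Across the series the calculation finds a range of 19.5 kcal/mol between the lowest and the highest value of the barrier in electronic energy above the separated molecules at ωB97M-V/def2-TZVP//B3LYP-D3(BJ)/def2-SVP in the gas phase in the series. The method that supplied the geometries, taken on its own, gives a range of 16.3 kcal/mol between the lowest and the highest value of the barrier in electronic energy above the separated molecules at B3LYP-D3(BJ)/def2-SVP in the gas phase in the series.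

Next comes the energy of the whole change, from the two separate starting molecules to the finished ring. In rising order of the reaction energy in electronic energy between the separate, relaxed molecules of the two sides at ωB97M-V/def2-TZVP//B3LYP-D3(BJ)/def2-SVP in the gas phase: the fluoro member, -84.4 kcal/mol; the cyanomethyl member, -57.1 kcal/mol; the ethyl member, -53.5 kcal/mol; the oxazol-2-yl member, -48.9 kcal/mol.

Does the reaction energy go along with the barrier here?

Among the four members, in four of the five pairs that differ in both, the lower barrier in electronic energy above the separated molecules at ωB97M-V/def2-TZVP//B3LYP-D3(BJ)/def2-SVP in the gas phase goes with the lower reaction energy between the separate, relaxed molecules of the two sides, in the other one with the higher.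

Now the two new bonds at the transition state. By bond order is meant the Wiberg bond order in the IAO basis, at B3LYP-D3(BJ)/def2-SVP.

Start with the bond that joins the hydrogen end of the alkyne to the carbon bearing the varied groups. For C5-C7, in rising order of the length of C5-C7 at the transition state: the fluoro member, 2.71 Å, and the cyanomethyl member, 2.73 Å, and the oxazol-2-yl member, 2.73 Å, about the same; the ethyl member, 2.87 Å. In terms of bond order, in rising order of the share of its change in bond order that C5-C7 has made at the transition state: the fluoro member, 8%; the oxazol-2-yl member, 14%, and the ethyl member, 16%, and the cyanomethyl member, 19%, about the same.

The other new bond joins the two carbons that carry oxygen. C4-C1 has covered 55% of the way to its product bond order at the transition state of the ethyl member, and C4-C1 has covered 59% of the way to its product bond order at the transition state of the oxazol-2-yl member. For the remaining pair of members, C4-C1 has covered 62% of the way to its product bond order at the transition state of the cyanomethyl member, and C4-C1 has covered 32% of the way to its product bond order at the transition state of the fluoro member.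

Which of the two new bonds has come further in each member? C4-C1 is further along than C5-C7 at the transition state of the ethyl member, and at the transition state of the oxazol-2-yl member, C4-C1 is further along than C5-C7. The answer for the remaining pair: C4-C1 is further along than C5-C7 at the transition state of the cyanomethyl member, and C4-C1 is further along than C5-C7 at the transition state of the fluoro member.

How evenly do the two bonds share the work? In rising order of the synchronicity at the transition state: the oxazol-2-yl member, 0.38, and the fluoro member, 0.40, about the same; the ethyl member, 0.46, and the cyanomethyl member, 0.47, about the same.

And how much of the bond making is done by the top of the climb? On average the two forming bonds stand at 36% of their change in bond order at the transition state of the ethyl member, and on average the two forming bonds stand at 36% of their change in bond order at the transition state of the oxazol-2-yl member. For the remaining pair, on average the two forming bonds stand at 40% of their change in bond order at the transition state of the cyanomethyl member, and on average the two forming bonds stand at 20% of their change in bond order at the transition state of the fluoro member.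

Where, then, does each transition state stand on the way from the separate molecules to the ring? The transition state of the fluoro member is early, and the transition state of the ethyl member is early. Along the same path, the transition state of the oxazol-2-yl member is early, and the transition state of the cyanomethyl member is central.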